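I read the bonds off the drawing: `[CH2:7]=[C:1](Cc1ccc(cc1)-c1cnc(nc1)N)c1n(Cc2c(cccc2)Cl)c2ccc(cc2n1)C#N.C[C:9](C)C>>n1c2cc(ccc2n(Cc2ccccc2Cl)c1[C:1]([CH2:7][C:9](C)(C)C)Cc1ccc(cc1)-c1cnc(nc1)N)C#N`. C7-C9 forms. C7-C1 becomes single. No bond breaks. The drawing shows an attack of a carbon radical on the methylene carbon of a vinyl arene.

Now the neighbours of the reacting atoms. C9 is the radical carbon of the tert-butyl radical, and it carries three methyl groups. C7 carries two hydrogens, and C1 is its only carbon neighbour in the substrate. C1 carries a methylene linked to a benzene ring. C1 also carries a ring carbon that stands between two nitrogens in a fused ring system. In the product C1 has three neighbours and carries the radical.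

Two questions are open for me. How close is C9 to C7 in the transition state? How far has C7-C1 stretched there? I fix my reference, and the reactant has C7-C1 measuring 1.33 Å at the path's reactant end. The transition state has a C7-C9 distance of 2.30 Å in the transition state and a C7-C1 distance of 1.36 Å in the transition structure. I note both and move on. On the product side I write down a C7-C9 distance of 1.56 Å in the path's last minimum and a C7-C1 distance of 1.49 Å at the path's end.

That covers the geometry. I turn to energy. For the energies I work in the setting: gas-phase electronic energy, with barriers counted from the complex of the two partners. OrbMol v2 (a neural network potential) yielded both geometries and energies. How high is the climb to the transition state? I commit to the computed value, a barrier of 5.2 kcal/mol. And how does the product stand in energy? This step carries a reaction energy that comes to -23.5 kcal/mol between the minima at either end. Only one starting arrangement and conformer of the partners was followed. The potential stands in for ωB97M-V with def2-TZVPD.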